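I start from the drawing: `COC(=O)[CH:8]=[N+:5]=[N-:7].CCS[CH:6]=[CH2:4]>>CCS[C@H:6]1[N:7]=[N:5][C@@H:8](C(=O)OC)[CH2:4]1`. The forecaster thought of polarity at once: the two molecules should meet with very different electronics.

As drawn, from left to right, this step is a 1,3-dipolar cycloaddition of a diazo compound to an alkene. Partner A is `COC(=O)[CH:8]=[N+:5]=[N-:7]`, which bears N5, N7 and C8, and partner B is `[CH2:4]=[CH:6]SCC`, which bears C4 and C6.

I read the atoms one by one. C8 bears the ester group and one hydrogen, and it is bonded to N5. N5 stands in the middle of the chain, and N7 is the terminal nitrogen. On the other molecule, C6 carries the sulfur with its ethyl group and one hydrogen, and C4 is a methylene end. C8-C4 forms. N7-C6 forms. C4-C6 drops to a single bond, and C8-N5 drops to a single bond too. In the product, N5 and N7 are joined by a double bond. That ring holds five atoms: C4, C6, N7, N5 and C8. The ester group and the ethyl group stand outside it.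

Now the forecaster's line of thought, step by step. The forecaster reasoned that the ester group on C8 would withdraw electron density. It reasoned that C8 would be only weakly nucleophilic. The forecaster thought the sulfur on C6 would donate strongly into the alkene. It concluded that C4 should be the electron-rich end of partner B. The forecaster mistook C8 for the electrophilic end of the dipole, which in a diazo compound is the terminal nitrogen, and so reasoned that C8-C4 should be considerably shorter and more advanced, since it would join that carbon to the electron-rich end of partner B. N7-C6 should stay long, since C6 would be the less reactive site for the nitrogen end. The forecaster expected an early transition state with both bonds still long and the ring far from closure. It expected the climb from the weakly bound complex to be somewhat lower than in an unactivated case.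

I turn to the calculation. The path runs in one stage. Before any energy I fix the terms: what follows is electronic energy at ωB97M-V/def2-TZVP on geometries from B3LYP-D3(BJ)/def2-SVP in the gas phase, with each barrier counted from the complex of the two partners, wherever nothing else is named.

Where does the step end? The calculation gives it a -26.0 kcal/mol reaction energy between the minima at the two ends of the path, in electronic energy at ωB97M-V/def2-TZVP//B3LYP-D3(BJ)/def2-SVP in the gas phase.

What does it cost to distort each partner? The electronic distortion energy of partner A at B3LYP-D3(BJ)/def2-SVP in the gas phase, 26.0 kcal/mol, is larger than that of partner B, 8.7 kcal/mol.

Does a continuum medium move the climb? The barrier, counted from the separated molecules, moves by 0.6 kcal/mol on the way from the gas phase into the SMD (solvation model based on density) continuum model of acetonitrile, at B3LYP-D3(BJ)/def2-SVP, in electronic energy: the two values count as about the same.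

How high is the saddle point over the complex? One set of structures, the saddle point and the minima on both sides as optimised at B3LYP-D3(BJ)/def2-SVP, gives a barrier in electronic energy above the complex of the two partners in the gas phase of 23.8 kcal/mol at B3LYP-D3(BJ)/def2-SVP, 24.8 kcal/mol at B3LYP-D3(BJ)/def2-TZVP, 28.4 kcal/mol at M06-2X/def2-TZVP, 26.2 kcal/mol at ωB97X-D/6-311+G(d,p) and 26.6 kcal/mol at ωB97M-V/def2-TZVP. The blind forecast of 14.5 kcal/mol for the barrier in electronic energy above the complex of the two partners at ωB97M-V/def2-TZVP//B3LYP-D3(BJ)/def2-SVP in the gas phase proved 12.1 kcal/mol too low.

Next I go to the geometry. The reacting atoms form a ring of five atoms at the transition state. It is the s-cis form: the non-reacting carbonyl group on C8 has its oxygen on the same side of its bond to C8 as the double bond C8-N5.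

I measure the carbon end now, and the optimised structure has a C8-C4 distance of 2.17 Å at the transition state. The forecast of 2.20 Å for C8-C4 proved 0.03 Å too long, which counts as a hit. The finished ring has a C8-C4 distance of 1.53 Å at the product end of the path.

Now the nitrogen end, where the optimised structure has an N7-C6 distance of 2.24 Å at the transition state. The forecast of 2.65 Å for N7-C6 proved 0.41 Å too long. The finished ring has an N7-C6 distance of 1.49 Å at the product end of the path.

One definition comes next: by bond order is meant the Wiberg bond order in the IAO basis, by charge the IAO charge, at B3LYP-D3(BJ)/def2-SVP. I read the new bonds in those terms, and the structure shows a bond order of 0.40 for C8-C4 at the transition state and a bond order of 0.33 for N7-C6. The old bonds of the two partners show a bond order of 1.21 for C8-N5, a bond order of 1.50 for C4-C6 and a bond order of 2.27 for N5-N7.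

How far along is that? C8-C4 has made 40% of its change in bond order. N7-C6 has made 33% of its change in bond order. On average the two forming bonds stand at 37% of their change in bond order. The blind forecast that the transition state would be early holds: the saddle point is early.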